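When `O=C(c1cccc(C#[N+][S-])c1)C(F)(F)F` meets `C#CBr`, which of the two ring closures open to them has the smaller barrier, and how do their transition states compare?

The labelled structure `O=C(c1cccc([C:4]#[N+:9][S-:3])c1)C(F)(F)F` has two reacting ends. C4 carries an aryl ring, and a trifluoroacetyl group stands meta to it on that ring. C4 is triply bonded to N9, which bears the formal positive charge. N9 is joined to S3, which bears the formal negative charge and carries no substituent. In `Br[C:8]#[CH:2]` the two alkyne carbons are distinct: C8 carries the bromine and C2 carries the hydrogen.

Each reacting end of the first molecule must bond to one alkyne carbon, and that leaves two pairings. On the substituted carbon at sulfur path, `O=C(c1cccc([C:4]#[N+:9][S-:3])c1)C(F)(F)F.Br[C:8]#[CH:2]>>O=C(c1cccc(-[c:4]2[n:9][s:3][c:8](Br)[cH:2]2)c1)C(F)(F)F`, C4-C2 and S3-C8 form. Its product `O=C(c1cccc(-c2cc(Br)sn2)c1)C(F)(F)F` has the bromine on the ring carbon bonded to sulfur. On the substituted carbon at carbon path, `O=C(c1cccc([C:4]#[N+:9][S-:3])c1)C(F)(F)F.Br[C:8]#[CH:2]>>O=C(c1cccc(-[c:4]2[n:9][s:3][cH:2][c:8]2Br)c1)C(F)(F)F`, C4-C8 and S3-C2 form. Its product `O=C(c1cccc(-c2nscc2Br)c1)C(F)(F)F` has the bromine on the ring carbon next to the aryl-bearing carbon. Each product holds a five-membered ring of three carbons, one nitrogen and one sulfur.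

From these structures one would expect C4 to be the electrophilic end and S3 the soft, nucleophilic end. The trifluoroacetyl group should sharpen the electrophilic character of C4. The forecaster reasoned that the bromine lone pairs would push electron density toward C2. It reasoned that C2 would then be the natural partner for C4, and that C8 would best accept the bond from the soft sulfur. The forecaster argued that the other pairing would bring together poorly suited orbital lobes. It thought that this pairing would also have to force the bromine past the aryl group on adjacent ring carbons. The forecaster judged that both effects would push the same way. The forecaster expected that the substituted carbon at sulfur path would have the lower barrier.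

Unless something else is named, an energy here is an electronic energy at ωB97M-V/def2-TZVP on geometries from B3LYP-D3(BJ)/def2-SVP in the gas phase, and a barrier is counted from the separated molecules. The blind forecast that the substituted carbon at sulfur path would have the lower barrier does not hold: the barrier in electronic energy above the separated molecules at ωB97M-V/def2-TZVP//B3LYP-D3(BJ)/def2-SVP in the gas phase on the substituted carbon at carbon path, 10.4 kcal/mol, is lower than that on the substituted carbon at sulfur path, 11.5 kcal/mol. As for the size of the separation, the blind forecast of 2.5 kcal/mol for the gap by which the substituted carbon at sulfur path would lie below the other, both barriers taken in electronic energy above the separated molecules at ωB97M-V/def2-TZVP//B3LYP-D3(BJ)/def2-SVP in the gas phase, came out 3.6 kcal/mol too large.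

With both barriers in place, the two paths can be set beside each other. In the calculation, the barrier in electronic energy above the separated molecules at ωB97M-V/def2-TZVP//B3LYP-D3(BJ)/def2-SVP in the gas phase of the substituted carbon at sulfur path lies 1.1 kcal/mol above that of the substituted carbon at carbon path, and the substituted carbon at carbon path is favoured over the substituted carbon at sulfur path, of the paths computed.

What do the two transition states look like, and how far have the new bonds come in each? For that question, by bond order is meant the Wiberg bond order in the IAO basis, at B3LYP-D3(BJ)/def2-SVP. One optimised transition state shows 2.33 Å for C4-C2 and 2.79 Å for S3-C8 at the transition state of the substituted carbon at sulfur path. C4-C2 stands at 18% of its change in bond order, and S3-C8 stands at 17% of its change in bond order. At the transition state of the substituted carbon at sulfur path, C4-C2 and S3-C8 are about equally far along.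

The other transition state shows 2.40 Å for C4-C8 and 2.68 Å for S3-C2 at the transition state of the substituted carbon at carbon path. C4-C8 stands at 17% of its change in bond order, and S3-C2 stands at 20% of its change in bond order. S3-C2 and C4-C8 are about equally far along at the transition state of the substituted carbon at carbon path. As for position along each path, the transition state is early in both paths.

What of the two products? The reaction energy in electronic energy between the separate, relaxed molecules of the two sides at ωB97M-V/def2-TZVP//B3LYP-D3(BJ)/def2-SVP in the gas phase on the substituted carbon at carbon path, -92.7 kcal/mol, and that on the substituted carbon at sulfur path, -93.0 kcal/mol, are about the same.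

How far does the gap between the barriers depend on the method used? The barrier in electronic energy above the separated molecules at B3LYP-D3(BJ)/def2-SVP in the gas phase on the substituted carbon at carbon path, 6.8 kcal/mol, and that on the substituted carbon at sulfur path, 7.4 kcal/mol, are about the same.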